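Could you walk me through this step, from the structures to the barrier: `COC(=O)C[N:5](C)C.[CH3:7][Br:6]>>COC(=O)C[N+:5](C)(C)[CH3:7].[Br-:6]`?

Gladly, and we will go slowly. Start with what is drawn. On the left, N5 in `COC(=O)C[N:5](C)C` carries two methyl groups and a methylene, and that methylene is joined to the ester group. C7 in `[CH3:7][Br:6]` carries three hydrogens and Br6. Read across the arrow and you see two bond changes: N5-C7 forms and C7-Br6 breaks. On the right, N5 has four carbon neighbours and a formal positive charge, and Br6 stands alone as an anion.

The step drawn here, read from left to right, is a Menshutkin reaction (an amine with an alkyl halide).

Before we look at any number, let us hear what a forecaster made of the drawings alone. The forecaster reasoned that substitution at this saturated carbon would run through a single transition state, with no intermediate and no second stage. The forecaster argued that the ester group would pull on N5 only inductively and that N5 would remain a reasonably good nucleophile. It also reasoned that a methyl carbon with a good leaving group would offer small resistance to attack. From both points it guessed a definite height for the barrier. The forecaster pictured the transition state as central because the step would separate charge and the new bond to nitrogen would be stronger than the partially ionic bond being broken. It reasoned that both bond changes would advance together.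

With that reasoning in mind, we can turn to the calculation. For everything that comes next, the level is B3LYP-D3(BJ)/ma-def2-SVP (with p functions on hydrogen) in a conductor-like polarizable continuum model of acetonitrile and the energies are given in electronic energy, unless something else is named; a barrier is counted from the complex of the two partners; the geometries were optimised in that medium too. Bond orders are Wiberg bond orders in the IAO basis.

Follow N5, C7 and Br6 along the computed path. 27% into the stretch of the path in which the bonds change, the electronic energy at B3LYP-D3(BJ)/ma-def2-SVP (with p functions on hydrogen) in a conductor-like polarizable continuum model of acetonitrile stands at 6.7 kcal/mol above the complex of the two partners; N5-C7 is 2.33 Å long (bond order 0.20), C7-Br6 is 2.26 Å long (0.71).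

Where does the transition state lie? The transition state lies at 37% of the stretch of the path in which the bonds change. The blind forecast that the transition state would be central does not hold: judged by how far the bond changes have come, the transition state is early.

How high is that top? The calculation arrives at a barrier in electronic energy above the complex of the two partners at B3LYP-D3(BJ)/ma-def2-SVP (with p functions on hydrogen) in a conductor-like polarizable continuum model of acetonitrile that comes to 7.6 kcal/mol. Beside it stands a barrier in electronic energy above the complex of the two partners at ωB97M-V/def2-TZVP//B3LYP-D3(BJ)/ma-def2-SVP (with p functions on hydrogen) in a conductor-like polarizable continuum model of acetonitrile that comes to 11.9 kcal/mol. As for the height, the blind forecast of 22.0 kcal/mol for the barrier in electronic energy above the complex of the two partners at B3LYP-D3(BJ)/ma-def2-SVP (with p functions on hydrogen) in a conductor-like polarizable continuum model of acetonitrile was 14.4 kcal/mol too high.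

Now stay with N5-C7 and C7-Br6 on the computed path. 76% into the stretch of the path in which the bonds change, the electronic energy at B3LYP-D3(BJ)/ma-def2-SVP (with p functions on hydrogen) in a conductor-like polarizable continuum model of acetonitrile stands at 5.4 kcal/mol below the complex of the two partners; N5-C7 is 1.81 Å long (bond order 0.72), C7-Br6 is 2.69 Å long (0.15).

The point at 76% of that stretch is not the path's end: its energy stands 19.4 kcal/mol above the minimum at the product end of the path. The whole step carries a -24.8 kcal/mol reaction energy in electronic energy between the minima at the two ends of the path at B3LYP-D3(BJ)/ma-def2-SVP (with p functions on hydrogen) in a conductor-like polarizable continuum model of acetonitrile.

The blind forecast that the path would run in one stage holds: along the path the bonds change in one stage. On the sequence of the two bond changes, the forecast that the two bonds would change together along the path is one that the numbers lean against: the bond orders put the breaking of C7-Br6 slightly ahead of the forming of N5-C7, though the lead is not wide enough on every measure for a firm call.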